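Every bond stays in this step. Every stereocentre stays too, and one drawing serves for start and end: `Cn1c(C[O:4][C@@H:3]2[C@@H:6]([OH:9])[C@@H:7]([S:1]c3ccc(Cl)c(Cl)c3)[O:5][C@H:10]([CH2:2]O)[C@@H:8]2[OH:11])nc2ccc(C(=O)O)cc21`.

What happens here is a tetrahydropyran ring leaving its chair. I trace that ring as C6-C7-O5-C10-C8-C3. The origin of the coordinates and energies is a neural network potential, OrbMol v2. Now I walk around the ring and name what sits on it. C7 lies beside O5 and carries S1. S1 leads out to a dichlorophenyl group. C6 lies next to C7 and holds the hydroxyl O9. C3 comes after C6 and carries O4. O4 runs through a methylene link to a benzimidazole. That benzimidazole wears a methyl on nitrogen and a carboxylic acid on its benzene ring. C8 lies beside C3 and holds the hydroxyl O11. C10 lies between C8 and O5 and bears C2, the carbon of a hydroxymethyl arm. The ring is the part that folds. The arms ride on it.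

The drawing leaves my questions open. Which ring positions hold axial groups at the start? Is this chair the lower of the two chairs? What shape does the ring reach at the end of the step? How deep is the pucker along the way? What does the climb cost?

O9 on C6 is equatorial, S1 on C7 is axial, C2 on C10 is equatorial, O11 on C8 is axial and O4 on C3 is equatorial in the starting chair. Whether this chair is the lower of the two was not computed. I keep my eye on S1 and O11 as the ring moves. The ring starts as a chair and ends as a twist-boat. The ring's puckering amplitude reads 0.63 Å in the transition structure, against 0.57 Å in the chair and 0.75 Å in the twist-boat.

I turn to the energies now. Barriers count from the starting minimum, as gas-phase electronic energy, save where noted. I read a climb of 11.4 kcal/mol in electronic energy to the saddle point. A single initial conformer underlies the barrier. I go on to the far end of the step. The second minimum sits 10.4 kcal/mol above the first in electronic energy. I log a return barrier of 1.0 kcal/mol in electronic energy as well. The potential was built to copy ωB97M-V with def2-TZVPD. My notes also take a free energy barrier of 12.0 kcal/mol at 298 K (low modes treated after Grimme). The free energy of the step at 298 K comes to 10.6 kcal/mol. The step stops short of the opposite chair, which was not computed.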